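Look at the two molecules with me. The amine is `C=C(C)[CH:6](C)[NH2:5]`. Its carbon C6 carries a methyl group, an isopropenyl group, the hydrogen H6 and the nitrogen N5, and N5 in turn carries H5. The partner is `N=[C:3]=[NH:2]`, a central carbon C3 held between two nitrogen atoms, one of them N2. The products are `[H]/[N:5]=[C:6](\C)C(=C)C` and `[H]/N=[CH:3]\[NH2:2]`.

Which bonds must change? Read them off the drawings. C6-H6 breaks and C3-H6 forms, so H6 passes from carbon to carbon. N5-H5 breaks and N2-H5 forms, so H5 passes from nitrogen to nitrogen. C6-N5 rises to a double bond, and N2-C3 drops to a single bond. The reacting atoms C6, H6, C3, N2, H5 and N5 form a ring of six atoms at the transition state.

What would you say with the drawings alone? A forecaster tried exactly that. The forecaster reasoned that the gas phase could not support a separated pair of ions, so it expected the two hydrogens to move in one stage through the ring. For H6, it expected C6-H6 to stretch before C3-H6 binds, since the forecaster thought that the methyl and isopropenyl groups on C6 would help the donor carbon let go. The forecaster judged the reaction to be only moderately exothermic, so the transition state should lie midway along the path. For the height it guessed what a double transfer through such a ring should cost.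

Now we walk the path. Two conventions come with us: barriers are counted from the complex of the two partners; unless something else is named they are given in electronic energy, in the gas phase, at B3LYP-D3(BJ)/def2-SVP. Also, by bond order is meant the Wiberg bond order in the IAO basis, by charge the IAO charge.

Start at the reactant end and look at where the two hydrogens stand: at 3% of the stretch of the path in which the bonds change the electronic energy at B3LYP-D3(BJ)/def2-SVP in the gas phase is 21.1 kcal/mol above the complex of the two partners, with C3-H6 at 1.76 Å (bond order 0.07), N2-H5 at 1.97 Å (0.05), C6-H6 at 1.13 Å (0.83), N5-H5 at 1.02 Å (0.87).

Where does the top of the path lie? In the calculation, the transition state comes at 47% of the stretch of the path in which the bonds change. The blind forecast that the transition state would be central holds: judged by how far the bond changes have come, the transition state is central.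

How high is that top? The path itself shows a barrier of 38.8 kcal/mol in electronic energy above the complex of the two partners at B3LYP-D3(BJ)/def2-SVP in the gas phase. With the second functional on the same geometry you get a barrier of 47.1 kcal/mol in electronic energy above the complex of the two partners at ωB97M-V/def2-TZVP//B3LYP-D3(BJ)/def2-SVP in the gas phase. As for the height, the blind forecast of 31.0 kcal/mol for the barrier in electronic energy above the complex of the two partners at B3LYP-D3(BJ)/def2-SVP in the gas phase came out 7.8 kcal/mol too low.

Go past the top now, and look at H5 and its two nitrogen atoms as well as at H6: at 76% of the stretch of the path in which the bonds change the electronic energy at B3LYP-D3(BJ)/def2-SVP in the gas phase is 25.4 kcal/mol above the complex of the two partners, with C3-H6 at 1.10 Å (bond order 0.82), N2-H5 at 1.19 Å (0.62), C6-H6 at 1.71 Å (0.09), N5-H5 at 1.42 Å (0.29).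

Which hydrogen moves when? For the carbon side against the nitrogen side, along the path C6-H6 changes before N5-H5, and along the path N2-H5 lags behind C3-H6. For the two bonds to H5, along the path N5-H5 and N2-H5 change together.

And the two bonds to H6? The computed markers are these: C6-H6 is half changed at 41% of the stretch of the path in which the bonds change, and C3-H6 is half changed at 43% of that stretch. On that pair: the blind forecast that C6-H6 would change before C3-H6 along the path stays open: the calculation does not settle it.

One question is left, the number of stages. The forecast that the path would run in one stage holds: along the path the bonds change in one stage.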